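In `C[CH:1]=[O:7].C/[N:5]=[CH:6]\N>>C[N:5]1[CH:1](C)[O:7][CH:6]1N`, which bonds have to be made and broken, and between which labelled atoms?

The bonds that change in this step: a carbon-nitrogen bond forms, a carbon-oxygen bond forms, a carbon-nitrogen double bond becomes a single bond and a carbon-oxygen double bond becomes a single bond; the members of its class, steps that start from two molecules, drawn from a public data set and recomputed here, share this pattern. The class takes in which changing bonds share an atom and leaves out all else in a structure; in size the members go up to 9 non-hydrogen atoms.

Take the bonds by their labels: N5-C1 forms, C6-O7 forms, C1-O7 drops to a single bond and C6-N5 drops to a single bond. One partner, `C[CH:1]=[O:7]`, is acetaldehyde: its carbonyl carbon C1 carries a methyl group and one hydrogen beside the double bond to O7, and O7 carries nothing further. The other partner, `C/[N:5]=[CH:6]\N`, is an amidine: its carbon C6 is joined by a double bond to N5 and by a single bond to an amino group, and it carries one hydrogen. N5 carries a methyl group beside that double bond, and no hydrogen. Two atoms of each molecule react: C1 and O7 of the aldehyde group, N5 and C6 of the amidine. The nitrogen N5 pairs with the carbonyl carbon C1, and the oxygen O7 pairs with the amidine carbon C6. At the saddle point these reacting atoms form a ring of four atoms. The product has a ring of four atoms, closed by the two new bonds: in it C1 bears the methyl group and one hydrogen, C6 bears the amino group and one hydrogen, N5 bears its methyl group, and O7 bears no further group.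

In this class two molecules meet at the saddle point; level, geometries and harmonic frequencies: B3LYP-D3(BJ)/def2-SVP; ideal gases, 298.15 K, 1 atm each; barriers count from the separated molecules. A free energy of activation holds more than the electronic barrier: the changes in zero-point energy and thermal enthalpy, and the entropy change times minus the temperature. A correction of +15.9 kcal/mol leads from this step's barrier of 25.0 kcal/mol in electronic energy to 40.9 kcal/mol in free energy. At the saddle point the two partners travel and tumble as one body; the free motion that is lost shows in the entropy term, +14.3 kcal/mol by itself. The class is counted over 46 steps: their median correction is +14.1 kcal/mol, and four in five of them fall between +12.8 kcal/mol and +15.1 kcal/mol; the step told here lies over that range. A margin of 1.3 kcal/mol around the electronic barrier plus 14.1 kcal/mol took in at least four in five of these steps: keep it for a further step. Here: 39.1 kcal/mol by the sum, 40.9 kcal/mol by the calculation: 1.8 kcal/mol apart, outside the margin.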